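Notes to self: methyltetrazine plus pentene, one step.

Start with what sits where. In `C[c:3]1[n:2][n:7][cH:9][n:6][n:8]1` C3 carries the methyl group, and C9, opposite it in the six-membered ring, carries a hydrogen. The nitrogens come in two adjacent pairs: N2 and N7 on one side of the ring, N8 and N6 on the other. N2 and N8 flank C3, while N7 and N6 flank C9. In `CCC[CH:10]=[CH2:5]` the double bond joins C5, a methylene end, to C10, which carries a hydrogen and the propyl chain.

The whole step as drawn: `C[c:3]1[n:2][n:7][cH:9][n:6][n:8]1.CCC[CH:10]=[CH2:5]>>CCC[C@@H:10]1[C@@H:9]2[N:7]=[N:2][C@@:3](C)([N:8]=[N:6]2)[CH2:5]1`.

Reading across the arrow, C3-C5 forms and C9-C10 forms. So the methylene end goes to the carbon with the methyl group, and the carbon with the propyl chain goes to the carbon with the hydrogen. C3 and C9 are bridgeheads in the product, joined by three two-atom bridges: N2 and N7, N8 and N6, C5 and C10. C3 now has four single bonds, to the methyl group, C5, N2 and N8. C9 has four as well, to its hydrogen, C10, N7 and N6. The product is drawn with N2-N7 and N8-N6 as double bonds. No atom leaves in this step: the product holds every atom of both partners, and both nitrogen pairs are still in place. So the question is how high the barrier of this step stands.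

Each number in a solvent rests on single points at the gas-phase geometries, in electronic energy at B3LYP-D3(BJ)/def2-SVP, and is set against the gas phase; the barrier is counted from the complex of the two partners; up to 0.5 kcal/mol counts as about the same.

The calculation finds a barrier of 14.8 kcal/mol in the gas phase for this step.

With the conductor-like model, acetonitrile lowers the barrier by 1.9 kcal/mol; toluene lowers it by 0.9 kcal/mol.

With SMD, acetonitrile lowers the barrier by 0.8 kcal/mol; toluene raises it by 0.9 kcal/mol.

Between the conductor-like model and SMD the barrier differs most for toluene: by 1.8 kcal/mol, SMD's being the higher.

The charges are IAO charges.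

The labelled atoms are the ring atoms C3, N2, N7, C9, N6 and N8 of the tetrazine and the alkene carbons C5 and C10; at them C3-C5 and C9-C10 form, C5-C10 drops to a single bond, C3-N2, C3-N8, N6-C9 and N7-C9 drop to single bonds, and N2-N7 and N8-N6 rise to double bonds.

Signs aside, the labelled atoms bear about as much charge at the transition state as at the reactant end of the path.

In every 100 steps computed alike whose labelled atoms bear about as much charge, signs aside, at the transition state, acetonitrile in the conductor-like model lowers the barrier in 51, raises it in 16 and leaves it about the same in 33: this step belongs to the 51 with the lower barrier; in SMD acetonitrile lowers this step's barrier.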